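`CC(C)(C)/[C:1](=[N:5]\C)[N:6]=[N+:8]=[N-:9]`

Which groups sit on the reacting atoms? C1 carries a tert-butyl group, is joined by a double bond to N5, and is joined by a single bond to N6, the inner nitrogen of an azide group. N5 carries a methyl group and has C1 as its other neighbour. The azide chain runs from N6 through N8 to N9, with a formal positive charge on N8 and a formal negative charge on N9. The step as drawn is `CC(C)(C)/[C:1](=[N:5]\C)[N:6]=[N+:8]=[N-:9]>>CC(C)(C)[c:1]1[n:5](C)[n:9][n:8][n:6]1`.

Which atoms have to meet? N5 and N9 are the pair with no bond between them in the reactant and a bond between them in the product. N5-N9 forms, and it is the one new bond of the step; as drawn, no bond breaks. Nothing leaves and nothing arrives, so the product is an isomer of the reactant.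

What ring results? Counting along the new connection gives C1, N5, N9, N8, N6 and back to C1, so a ring closes. It is a tetrazole ring of five atoms, one carbon and four nitrogens. N9 has one neighbour in the reactant and two in the product, N8 and N5. The tert-butyl group stays on C1, the methyl group stays on N5, and neither group carries a label.

What becomes of the other bonds? Written with localised double bonds, the ring shows the double bond at C1 shifted. C1-N6 gains double-bond character. N5-C1 drops to a single bond, and so does N6-N8. The formal charges of the azide group are gone in the neutral ring as drawn.

What does this closure cost?

Each number in a solvent rests on single points at the gas-phase geometries, in electronic energy at B3LYP-D3(BJ)/def2-SVP, and is set against the gas phase; the barrier is counted from the minimum at the reactant end of the path; up to 0.5 kcal/mol counts as about the same. The ring closure has a barrier of 11.7 kcal/mol in the gas phase. The conductor-like model lowers the barrier by 0.8 kcal/mol in acetonitrile and lowers it by 0.4 kcal/mol in toluene: the second counts as about the same as in the gas phase. SMD lowers the barrier by 1.3 kcal/mol in acetonitrile and lowers it by 0.8 kcal/mol in toluene. The conductor-like model and SMD lie within 0.5 kcal/mol of each other in the barrier, for each solvent.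

Where does charge stand along the way?

By charge is meant the IAO charge. The labelled atoms are C1, the methyl-bearing N5 and the azide nitrogens N6, N8 and N9, and the bonds that change at them are N5-N9, which forms, C1-N6, N5-C1, N6-N8 and N8-N9. Signs aside, the labelled atoms bear 0.21 e less charge at the transition state than at the reactant end of the path. Of every 100 steps computed alike whose labelled atoms bear over 0.10 e less charge, signs aside, at the transition state, acetonitrile in the conductor-like model lowers the barrier in 31, leaves it about the same in 37 and raises it in 32: this step is one of the 31 with the lower barrier; in SMD acetonitrile lowers this step's barrier.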